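`C/[C:2]([C:6](=[O:3])[NH2:7])=[CH:9]/O`

The bonds that change in this rearrangement lie in a ring of four atoms, C2, C6, N7 and C9, and the case can be discussed within that ring alone. The reactant, `C/[C:2]([C:6](=[O:3])[NH2:7])=[CH:9]/O`, carries a primary amide group and a methyl group on C2. C2 is joined by a double bond to C9, which bears a hydroxyl group and one hydrogen. The amide carbon C6 holds both O3 and N7. In the product, `C[C:2](=[C:6]=[O:3])[C@H:9](O)[NH2:7]`, the nitrogen has left the carbonyl carbon and sits on C9, beside the hydroxyl group. The carbon it left is drawn with two cumulated double bonds, one to C2 and one to O3.

Read off the drawings, the changes are these. N7-C9 forms. C6-N7 breaks. C2-C9 drops to a single bond, and C6-C2 rises to a double bond. The amino group keeps both of its hydrogens throughout, so what migrates is the whole group, from one neighbour of C2 to the other.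

The drawings leave several things open. How high is the barrier for moving the amino group across a ring of this size? Where on the path does the transition state lie? How do the two bonds to nitrogen stand at given points between the two ends? Does the path pass through one stage or through several?

Two conventions are needed for what comes next. For the energies, unless something else is named, an energy here is an electronic energy at B3LYP-D3(BJ)/def2-SVP in the gas phase, and a barrier is counted from the minimum at the reactant end of the path. For the bonds, by bond order is meant the Wiberg bond order in the IAO basis, by charge the IAO charge.

The quantities to watch are the two distances from N7, one to the carbon it holds and one to the carbon it is to reach. In the calculation, at 25% of the stretch of the path in which the bonds change the electronic energy at B3LYP-D3(BJ)/def2-SVP in the gas phase is 49.2 kcal/mol above the minimum at the reactant end of the path, with N7-C9 at 2.32 Å (bond order 0.12), C6-N7 at 1.48 Å (0.96).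

The next matter is the location of the top of the profile. According to the computed path, the transition state lies at 40% of the stretch of the path in which the bonds change. The structure there is given in full: at 40% of the stretch of the path in which the bonds change the electronic energy at B3LYP-D3(BJ)/def2-SVP in the gas phase is 59.5 kcal/mol above the minimum at the reactant end of the path, with N7-C9 at 2.03 Å (bond order 0.43), C6-N7 at 1.53 Å (0.84). As a description of its character, judged by how far the bond changes have come, the transition state is early. The saddle point corresponds to a barrier in electronic energy above the minimum at the reactant end of the path at B3LYP-D3(BJ)/def2-SVP in the gas phase that comes to 59.5 kcal/mol. A single-point evaluation on the same geometry yields a barrier in electronic energy above the minimum at the reactant end of the path at ωB97M-V/def2-TZVP//B3LYP-D3(BJ)/def2-SVP in the gas phase that comes to 60.0 kcal/mol.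

On the progress of the two bonds to nitrogen, each has its own mark along the path. For the new bond, N7-C9 reaches half of its change at 43% of the stretch of the path in which the bonds change. For the old one, C6-N7 reaches half of its change at 60% of that stretch. As to the form of the profile, the path runs in one stage.

What remains is the far end of the stretch, where the amino group is attached to C9 and the question is how far N7 stands from C6 and where the energy has settled. There, at 100% of the stretch of the path in which the bonds change the electronic energy at B3LYP-D3(BJ)/def2-SVP in the gas phase is 31.5 kcal/mol above the minimum at the reactant end of the path, with N7-C9 at 1.47 Å (bond order 0.98), C6-N7 at 2.39 Å (0.08).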